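`C/[N+:6]([O-:5])=[CH:3]/c1cccs1.C/[CH:1]=[CH:4]\C=O`

Let us begin with the bonds. C3-C4 forms and O5-C1 forms, and those are the two new bonds we have to make; as drawn, no bond breaks outright. C3-N6 drops to a single bond, and C4-C1 drops to a single bond. We put the whole reaction on the board, labels and all: `C/[N+:6]([O-:5])=[CH:3]/c1cccs1.C/[CH:1]=[CH:4]\C=O>>C[N:6]1[O:5][C@H:1](C)[C@H:4](C=O)[C@H:3]1c1cccs1`. The step drawn here, read from left to right, is a 1,3-dipolar cycloaddition of a nitrone to an alkene.

Now we read the drawing slowly. In the partner on the left, N6 carries the formal positive charge, a methyl group and O5, and O5 carries the formal negative charge. C3 is double-bonded to N6 and holds a thiophene ring through the ring carbon next to sulfur. In the partner on the right, C1 carries a methyl group and C4 carries the formyl group, with a double bond between these two atoms. So the outer atoms of the unit C3, N6, O5 meet the two alkene carbons: O5 goes to C1, and C3 goes to C4. The molecule on the right of the arrow holds a five-membered ring with one nitrogen, one oxygen and three carbons. Going round it, we meet N6, O5, C1, C4 and C3. The transition state we follow is endo, with the formyl group's carbonyl s-cis to the reacting C4-C1 double bond.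

What stays open is how the path runs between these two drawings, and we take each question where it comes up. Energies are given in electronic energy at B3LYP-D3(BJ)/def2-SVP in the gas phase, unless something else is named, and a barrier is counted from the complex of the two partners. The bond orders are of Wiberg's kind, in the IAO basis and the charges are IAO charges.

We keep our eyes on C3 with C4 and on O5 with C1. At 2% of the stretch of the path in which the bonds change the electronic energy at B3LYP-D3(BJ)/def2-SVP in the gas phase is 4.5 kcal/mol above the complex of the two partners, with C3-C4 at 2.84 Å (bond order 0.03), O5-C1 at 2.41 Å (0.09).

Where does the transition state lie? The transition state lies at 53% of the stretch of the path in which the bonds change.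

And how high does it stand? The calculation gives an 18.2 kcal/mol barrier in electronic energy above the complex of the two partners at B3LYP-D3(BJ)/def2-SVP in the gas phase. The same structure also carries an 18.4 kcal/mol barrier in electronic energy above the complex of the two partners at ωB97M-V/def2-TZVP//B3LYP-D3(BJ)/def2-SVP in the gas phase.

Do C3-C4 and O5-C1 change together, or one after the other? Along the path C3-C4 lags behind O5-C1. Bond by bond, O5-C1 reaches half of its change at 46% of the stretch of the path in which the bonds change, and C3-C4 reaches half of its change at 68% of that stretch. Along the path the bonds change in one stage.

We turn once more to the pair C3, C4 and the pair O5, C1. At 100% of the stretch of the path in which the bonds change the electronic energy at B3LYP-D3(BJ)/def2-SVP in the gas phase is 0.3 kcal/mol below the complex of the two partners, with C3-C4 at 1.65 Å (bond order 0.88), O5-C1 at 1.46 Å (0.91). The point at 100% of that stretch is not the path's end: its energy stands 4.6 kcal/mol above the minimum at the product end of the path. The calculation gives a reaction energy in electronic energy between the minima at the two ends of the path at B3LYP-D3(BJ)/def2-SVP in the gas phase that comes to -4.9 kcal/mol. With the geometries unchanged, a better level, ωB97M-V/def2-TZVP, gives this step a reaction energy of -16.1 kcal/mol.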